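`C[C@@:9](Oc1ccccc1)([CH2:5][CH:6]=[CH2:3])[CH:1]=[CH2:2]`

Look at what sits around C9 in the step as drawn: `C[C@@:9](Oc1ccccc1)([CH2:5][CH:6]=[CH2:3])[CH:1]=[CH2:2]>>C/[C:9](Oc1ccccc1)=[CH:1]\[CH2:2][CH2:3][CH:6]=[CH2:5]`. C9 carries a methyl group, a phenoxy group, the vinyl carbons C1 and C2, and the allyl chain that starts at C5. The step drawn here, read from left to right, is a Cope rearrangement.

Compare the two sides. C3-C2 forms, C5-C9 breaks, C9-C1 and C6-C5 rise to double bonds, and C3-C6 and C1-C2 drop to single bonds. The six reacting atoms form a ring at the transition state, and its shape is a boat.

What would you expect from these structures alone? The forecaster reasoned that the methyl and phenoxy groups should lower the barrier. It reasoned that the oxygen lone pair should help the bond at C9 to break. The boat shape was thought to cost energy against a chair, and that cost should push the barrier back up. For the energy of the step, the forecaster expected the new double bond at C9 to be more stabilised than the vinyl group it replaces. The other new double bond would be a plain vinyl again, so the step should run downhill.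

How high is the barrier, then? For a start, here the level is ωB97M-V/def2-TZVP//B3LYP-D3(BJ)/def2-SVP in the gas phase, energies are told in electronic energy and a barrier is measured from the reactant at its lowest located minimum, save where something else is named. The calculation gives a barrier that comes to 46.6 kcal/mol above the reactant at its lowest located minimum, in electronic energy at ωB97M-V/def2-TZVP//B3LYP-D3(BJ)/def2-SVP in the gas phase. The blind forecast of 34.0 kcal/mol for the barrier in electronic energy above the reactant at its lowest located minimum at ωB97M-V/def2-TZVP//B3LYP-D3(BJ)/def2-SVP in the gas phase lies 12.6 kcal/mol under the calculated value.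

What happens beyond the bare electronic energy? The first correction brings a barrier that comes to 45.4 kcal/mol above the reactant at its lowest located minimum, in electronic energy with zero-point energy at ωB97M-V/def2-TZVP//B3LYP-D3(BJ)/def2-SVP in the gas phase. Next comes a barrier that comes to 44.9 kcal/mol above the reactant at its lowest located minimum, in enthalpy at ωB97M-V/def2-TZVP//B3LYP-D3(BJ)/def2-SVP in the gas phase. With the low modes treated after Grimme, you have a barrier that comes to 46.1 kcal/mol above the reactant at its lowest located minimum, in free energy (low modes after Grimme, 1 atm) at ωB97M-V/def2-TZVP//B3LYP-D3(BJ)/def2-SVP in the gas phase.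

The standard state of a free energy is the reference concentration at which every dissolved species is counted. Changing it, the Grimme treatment yields a barrier that comes to 46.1 kcal/mol above the reactant at its lowest located minimum, in free energy (low modes after Grimme, 1 M) at ωB97M-V/def2-TZVP//B3LYP-D3(BJ)/def2-SVP in the gas phase.

Now keep the structures and change the method. Level after level on the same structures (the saddle point and the minima on both sides, from B3LYP-D3(BJ)/def2-SVP), the barrier in electronic energy above the reactant at its lowest located minimum in the gas phase reads 37.7 kcal/mol at B3LYP-D3(BJ)/def2-SVP, 40.5 kcal/mol at B3LYP/6-31G(d), 37.7 kcal/mol at B3LYP-D3(BJ)/6-31G(d), 39.6 kcal/mol at PBE0-D3(BJ)/def2-TZVP and 46.6 kcal/mol at ωB97M-V/def2-TZVP. Take one shift as an example. With B3LYP-D3(BJ)/def2-SVP as the reference, B3LYP/6-31G(d)//B3LYP-D3(BJ)/def2-SVP gives a barrier, counted from the reactant at its lowest located minimum, that is 2.8 kcal/mol higher, in electronic energy in the gas phase.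

And a solvent? At B3LYP-D3(BJ)/def2-SVP, in electronic energy, the SMD (solvation model based on density) continuum model of acetonitrile in place of the gas phase moves the barrier, counted from the reactant at its lowest located minimum, by 0.3 kcal/mol: the two values count as about the same. Turning to the second solvent, at B3LYP-D3(BJ)/def2-SVP, in electronic energy, the SMD (solvation model based on density) continuum model of toluene in place of the gas phase moves the barrier, counted from the reactant at its lowest located minimum, by 0.2 kcal/mol: the two values count as about the same.

Where does the step lead? The calculation arrives at a reaction energy that comes to -3.8 kcal/mol between the reactant and the product, each at its lowest located minimum, in electronic energy at ωB97M-V/def2-TZVP//B3LYP-D3(BJ)/def2-SVP in the gas phase. The blind forecast of -7.0 kcal/mol for the reaction energy in electronic energy between the reactant and the product, each at its lowest located minimum at ωB97M-V/def2-TZVP//B3LYP-D3(BJ)/def2-SVP in the gas phase lies 3.2 kcal/mol under the calculated value. The path itself has a reaction energy that comes to -6.4 kcal/mol between the minima at the two ends of the path, in electronic energy at ωB97M-V/def2-TZVP//B3LYP-D3(BJ)/def2-SVP in the gas phase.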